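I start with what is drawn. The reactant is `N[C:6](=O)[NH:5]O[CH:1]=[O:4]`. N5 carries one hydrogen and sits between the carbonyl carbon C6 and an oxygen. C6 also holds a terminal amino group and its own carbonyl oxygen. The oxygen on N5 leads to the formyl carbon C1, and C1 bears a hydrogen and the double-bonded O4.

The product is `N[C:6](=O)[O:4][CH:1]1O[NH:5]1`. I list what must happen. N5-C1 forms. That closes a three-membered ring of C1, N5 and the linking oxygen. C6-O4 forms. N5-C6 breaks. C1-O4 drops to a single bond. So the carbonyl group with its amino group moves from nitrogen to oxygen while the small ring closes. At the saddle point the reacting atoms C1, O4, C6 and N5 make a ring of four.

What would one expect from the structures alone? The forecaster reasoned that the amino group leaves C6 a poor target for attack, and it reasoned that O4 would attack only reluctantly. The forecaster thought that the lone pair on N5 is tied up with the neighbouring carbonyl group. It expected the product with its small ring to lie above the reactant in energy. From this the forecaster concluded that the barrier should be steep. The forecaster inferred that the transition state would sit late, close in shape to the ring. The forecaster judged the attack of N5 on C1 to be the easiest event, so it expected N5-C1 to change before N5-C6. It pictured the path in two stages, with the events at C6 expected in the second.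

Now I walk the path. Two conventions before any number. On energies: unless something else is named, an energy here is an electronic energy at B3LYP-D3(BJ)/def2-SVP in the gas phase, and a barrier is counted from the minimum at the reactant end of the path. On bonds: the bond orders are of Wiberg's kind, in the IAO basis.

I stop where the nitrogen and the formyl carbon stand near each other, and I look at all three bonds there. The calculation gives the following: 25% into the stretch of the path in which the bonds change, the electronic energy at B3LYP-D3(BJ)/def2-SVP in the gas phase stands at 39.6 kcal/mol above the minimum at the reactant end of the path; N5-C1 is 1.70 Å long (bond order 0.43), C6-O4 is 2.59 Å long (0.01), N5-C6 is 1.46 Å long (0.89).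

Next I want to know where the top is. By the calculation, the transition state comes at 70% of the stretch of the path in which the bonds change. On its position: the blind forecast that the transition state would be late holds: judged by how far the bond changes have come, the transition state is late.

How high is the top? The calculation gives a 67.9 kcal/mol barrier in electronic energy above the minimum at the reactant end of the path at B3LYP-D3(BJ)/def2-SVP in the gas phase. A single-point check on the same geometry gives a 65.5 kcal/mol barrier in electronic energy above the minimum at the reactant end of the path at ωB97M-V/def2-TZVP//B3LYP-D3(BJ)/def2-SVP in the gas phase. On the height: the blind forecast of 50.0 kcal/mol for the barrier in electronic energy above the minimum at the reactant end of the path at B3LYP-D3(BJ)/def2-SVP in the gas phase came out 17.9 kcal/mol too low.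

Now I step just past the top. What I look at here is C6, standing between the nitrogen and the oxygen. In the calculation, 76% into the stretch of the path in which the bonds change, the electronic energy at B3LYP-D3(BJ)/def2-SVP in the gas phase stands at 66.6 kcal/mol above the minimum at the reactant end of the path; N5-C1 is 1.43 Å long (bond order 0.91), C6-O4 is 1.85 Å long (0.44), N5-C6 is 1.99 Å long (0.30).

That leaves the sequence. For the ring-closing bond, N5-C1 reaches half of its change at 28% of the stretch of the path in which the bonds change. For the bond from nitrogen to C6, N5-C6 reaches half of its change at 63% of that stretch. On the sequence: the blind forecast that N5-C1 would change before N5-C6 along the path holds: along the path N5-C1 changes before N5-C6. On the shape of the path: the forecast that the path would run in two stages does not hold: the path runs in one stage.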